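On seeing `c1cc(CC)oc1/[CH:7]=[CH:9]/C(=O)c1ccsc1.C1[CH:5]=[CH:4][CH:6]=[CH:1]1.c1(C(F)(F)F)cc(C(F)(F)F)cc(NC(Nc2cc(cc(c2)C(F)(F)F)C(F)(F)F)=S)c1>>O=C([C@H:9]1[C@H:1]2[CH:6]=[CH:4][C@@H:5]([C@@H:7]1c1oc(CC)cc1)C2)c1cscc1.C(F)(F)(F)c1cc(cc(c1)NC(Nc1cc(C(F)(F)F)cc(c1)C(F)(F)F)=S)C(F)(F)F`, the forecaster reasoned that this would be a single concerted act, with the cyclopentadiene as the diene and the alkene C7-C9 of the substrate as its partner.

As drawn, the step is a Diels-Alder reaction of an unsaturated carbonyl compound with a thiourea beside it.

The substrate has the ethylfuran ring on C7 and the carbonyl group on C9. Between the two sides of the drawing, C7-C5 and C9-C1 form. C7-C9, C5-C4 and C6-C1 drop to single bonds, and C4-C6 becomes double. The diaryl thiourea is drawn the same on both sides.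

The forecaster was given the structures, the bonds that change, the method and the questions, and no number.

The forecaster thought the diaryl thiourea should sit on the carbonyl oxygen and draw electron density out of the enone. Charge was expected to flow from the diene into the enone. The forecaster reasoned that the largest acceptor coefficient would lie on C7, the carbon remote from the carbonyl. C7-C5 should therefore run ahead of C9-C1 in one clearly uneven transition state. The forecaster argued that the thiourea should widen this gap by polarising the alkene further. The furyl group should pull somewhat the other way, but the forecaster judged that it would not swap the two bonds.

On the barrier, the forecaster reasoned that a simple enone would react fairly easily with cyclopentadiene. Two things should raise the figure for this substrate. The conjugation of the furyl group with the enone would be lost on reaction, and the substituent on the beta carbon should make the alkene a poorer acceptor. The forecaster assumed that the thiourea would take some of that back.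

A neural network potential named OrbMol v2 produced both energies and geometries. The potential approximates ωB97M-V with def2-TZVPD. A small network trained on similar steps at the potential's target DFT level corrected geometries and energies alike.

Numbers mean gas-phase electronic energy, counted from the minimum at the start of the path; at the reactant end the molecules form a single complex.

The calculation finds an activation barrier of 17.1 kcal/mol. The barrier counts from one arrangement and conformer of the partners, and a lower one may exist.

The blind forecast of 18.0 kcal/mol for the barrier turned out 0.9 kcal/mol too high.

The overall balance of the step is a reaction energy that comes to -19.7 kcal/mol between the minima at either end, the products lying together as one complex.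

Now the geometry, and the two new bonds in their finished form. The product structure has C7-C5 measuring 1.57 Å in the path's last minimum and C9-C1 measuring 1.58 Å at the path's product end.

The Wiberg bond orders were taken from GFN2-xTB.

The saddle point shows a C7-C5 bond order of 0.40 in the transition structure and a C9-C1 bond order of 0.20. The alkene bond of the substrate has a C7-C9 bond order of 1.35. Around the cyclopentadiene ring, the same structure has a C5-C4 bond order of 1.41, a C4-C6 bond order of 1.39 and a C6-C1 bond order of 1.52.

That leaves the distances at the saddle point. The computed structure has C7-C5 of length 2.05 Å at the saddle.

The forecast of 2.10 Å for C7-C5 turned out 0.05 Å too long.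

For the other new bond, the computed geometry has C9-C1 at 2.41 Å in the transition structure.

The guess of 2.60 Å for C9-C1 ended up 0.19 Å too long. A hydrogen bond that is not drawn joins a hydrogen on nitrogen of the diaryl thiourea to a carbonyl oxygen at all three points.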